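The question is how high the barrier of the step `N#CC/[CH:3]=[CH:2]/[CH2:8][O:1][C:7](C(F)(F)F)=[NH:4]>>N#CC[C@H:3]([CH:2]=[CH2:8])[NH:4][C:7](C(F)(F)F)=[O:1]` is, and which numbers can stand for it.

In the reactant, C3 bears the cyanomethyl group and is doubly bonded to C2. C2 is joined to the methylene carbon C8, which is bonded to O1. O1 leads on to C7, which bears the trifluoromethyl group and is doubly bonded to N4, a nitrogen carrying one hydrogen. In the product, C3 carries N4 as well as the cyanomethyl group, C2 and C8 make up a terminal vinyl group, and C7 is the carbonyl carbon of an amide.

Read across the arrow, N4-C3 forms and O1-C8 breaks. C7-O1 and C8-C2 each rise to a double bond, while N4-C7 and C2-C3 each drop to a single bond. At the saddle point the reacting atoms form a ring of six atoms, in the chair form.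

The step drawn here, read from left to right, is a [3,3]-sigmatropic rearrangement of an allylic imidate to an amide (the Overman type).

How high does the saddle point stand? From which starting point is that height counted, and what do other levels make of it?

Unless the sentence names something else, read every energy as electronic energy at ωB97M-V/def2-TZVP on geometries from B3LYP-D3(BJ)/def2-SVP in the gas phase and every barrier as measured from the reactant at its lowest located minimum. The step has a 38.5 kcal/mol barrier at ωB97M-V/def2-TZVP//B3LYP-D3(BJ)/def2-SVP in the gas phase, in electronic energy, above the reactant at its lowest located minimum.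

The minimum at the reactant end of the path is a starting point of its own. Counted from it, the same saddle point carries a 37.1 kcal/mol barrier at ωB97M-V/def2-TZVP//B3LYP-D3(BJ)/def2-SVP in the gas phase, in electronic energy, above the minimum at the reactant end of the path.

What do other levels give on the same geometries? The barrier in electronic energy above the reactant at its lowest located minimum in the gas phase, always with the saddle point and the minima on both sides as optimised at B3LYP-D3(BJ)/def2-SVP, comes to 33.4 kcal/mol at B3LYP-D3(BJ)/def2-SVP, 31.5 kcal/mol at B3LYP-D3(BJ)/6-31G(d), 32.4 kcal/mol at B3LYP-D3(BJ)/def2-TZVP, 39.7 kcal/mol at M06-2X/6-311+G(d,p) and 38.5 kcal/mol at ωB97M-V/def2-TZVP. Each of these values can then be set against the level of the geometries themselves. In electronic energy in the gas phase, the change from B3LYP-D3(BJ)/def2-SVP to B3LYP-D3(BJ)/6-31G(d)//B3LYP-D3(BJ)/def2-SVP lowers the barrier, counted from the reactant at its lowest located minimum, by 1.9 kcal/mol. Next, in electronic energy in the gas phase, the change from B3LYP-D3(BJ)/def2-SVP to B3LYP-D3(BJ)/def2-TZVP//B3LYP-D3(BJ)/def2-SVP moves the barrier, counted from the reactant at its lowest located minimum, by 1.0 kcal/mol: the two values count as about the same. Finally, in electronic energy in the gas phase, the change from B3LYP-D3(BJ)/def2-SVP to M06-2X/6-311+G(d,p)//B3LYP-D3(BJ)/def2-SVP raises the barrier, counted from the reactant at its lowest located minimum, by 6.3 kcal/mol.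

Where does the step lead? The step has a -15.4 kcal/mol reaction energy at ωB97M-V/def2-TZVP//B3LYP-D3(BJ)/def2-SVP in the gas phase, in electronic energy, between the minima at the two ends of the path. It also shows a -17.6 kcal/mol reaction energy at B3LYP-D3(BJ)/def2-SVP in the gas phase, in electronic energy, between the minima at the two ends of the path.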